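Take the reaction as drawn, `CCC[C:3]1=[C:5](OC)[CH2:2][S:8](=O)(=O)[CH2:4]1>>CCC[C:3]([C:5](OC)=[CH2:2])=[CH2:4].O=[S:8]=O`, and start with the groups on the reacting atoms. What sits on the ring? C3 carries a straight propyl group and C5 carries a methoxy group, bonded through its oxygen, and these two carbons share the one carbon-carbon double bond of the ring. Neither of them bears a hydrogen. C2 and C4 are methylene carbons, and each is bonded to S8 on one side and to a carbon of that double bond on the other: C2 to C5, C4 to C3. S8 bears two oxygens, each drawn with a double bond, and it stands between the two methylene carbons. Walk round the ring and you count five atoms: C3, C5, C2, S8, C4.

Now look across the arrow. What has left? The sulfur has, with both its oxygens, as sulfur dioxide, `O=[S:8]=O`. What remains is the open chain `[CH2:4]=[C:3](CCC)[C:5](=[CH2:2])OC`, a diene with its four chain carbons in the order C2, C5, C3, C4. The propyl group is still on C3 and the methoxy group is still on C5, and these two carbons now stand in the middle of the chain, with C2 and C4 as its methylene ends. Which bonds must go? Both bonds to sulfur: C2-S8 breaks and C4-S8 breaks. And the double bond? The one in the ring gives way to two in the chain, one at each end. One ring gives two molecules, and every change in the drawing lies at the ring atoms.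

Each number in a solvent rests on single points at the gas-phase geometries, in electronic energy at B3LYP-D3(BJ)/def2-SVP, and is set against the gas phase; the barrier is counted from the minimum at the reactant end of the path; up to 0.5 kcal/mol counts as about the same. For the loss of sulfur dioxide from this ring, the calculation gives a barrier of 16.4 kcal/mol in the gas phase. Acetonitrile raises the barrier by 0.3 kcal/mol in the conductor-like model and raises it by 0.6 kcal/mol in SMD: the first counts as about the same as in the gas phase. Toluene raises the barrier by 0.3 kcal/mol in the conductor-like model and raises it by 0.5 kcal/mol in SMD: both count as about the same as in the gas phase. Acetonitrile and toluene leave the barrier about where the other does, 0.0 kcal/mol apart, both in the conductor-like model. The charges are IAO charges. The labelled atoms are C2, C3, C4, C5 and S8 as drawn: C2-S8 and C4-S8 break, C2-C5 and C3-C4 rise to double bonds, and C5-C3 drops to a single bond. At the transition state the labelled atoms bear 0.54 e less charge, signs aside, than at the reactant end of the path. Take 100 steps computed alike whose labelled atoms bear over 0.10 e less charge, signs aside, at the transition state: acetonitrile in the conductor-like model lowers the barrier in 31 of them, leaves it about the same in 36 and raises it in 33; this step is among the 36 with about the same barrier; in SMD acetonitrile raises this step's barrier. With the geometries unchanged, a better level, ωB97M-V/def2-TZVP, gives this step a gas-phase barrier of 30.8 kcal/mol.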